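`O=[c:9]1[o:1][c:2](-c2ccc(Cl)cc2)[n:6][s:5]1>>O=[C:9]=[O:1].Clc1ccc([C:2]#[N+:6][S-:5])cc1`

`C[c:2]1[n:6][s:5][c:9](=O)[o:1]1>>C[C:2]#[N+:6][S-:5].O=[C:9]=[O:1]`

Read from left to right, both reactions drawn here are of one class: each is a loss of carbon dioxide from a 1,3,4-oxathiazol-2-one to a nitrile sulfide.

Same core in the 4-chlorophenyl member and the methyl member: a five-membered ring holding one oxygen, one nitrogen, one sulfur and two carbons, with an exocyclic carbonyl oxygen on one of the carbons. Going round the ring: C9 carries that carbonyl oxygen, O1 joins C9 to C2, N6 joins C2 to S5, and S5 is bonded to C9 to complete the ring. Two bonds break, the same two in both members: C2-O1 and S5-C9. No new bond forms between atoms that were apart. C9-O1 rises to a double bond, and C2-N6 is drawn as a triple bond in the product. The ring comes apart into two fragments. One is carbon dioxide, made of C9, O1 and the carbonyl oxygen. The other is the nitrile sulfide, a chain of C2, N6 and S5, drawn with a positive charge on N6 and a negative charge on S5. The one changed group sits directly on C2, an atom that loses its bond to O1: a 4-chlorophenyl ring in the 4-chlorophenyl member, a methyl group in the methyl member. That group stays on C2 in the nitrile sulfide.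

All barriers here are electronic energies in the gas phase; two barriers that lie 1.0 kcal/mol or less apart count as too close to call; the geometries come from B3LYP-D3(BJ)/def2-SVP for both levels; both members' barriers are counted from the reactant at its lowest located minimum.

For the 4-chlorophenyl member the barrier at M06-2X/def2-TZVP is 40.9 kcal/mol, for the methyl member it is 39.1 kcal/mol; the gap is 1.8 kcal/mol, and the lower barrier is the methyl member's.

At ωB97M-V/def2-TZVP one finds a barrier of 42.0 kcal/mol for the 4-chlorophenyl member and of 40.1 kcal/mol for the methyl member; the gap is 1.9 kcal/mol, and the lower barrier is the methyl member's.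

The 4-chlorophenyl member's barrier moves by +1.1 kcal/mol from M06-2X/def2-TZVP to ωB97M-V/def2-TZVP, the methyl member's by +1.0 kcal/mol; the methyl member's barrier less the 4-chlorophenyl member's makes a gap of -1.8 kcal/mol before the change and of -1.9 kcal/mol after, a move of 0.1 kcal/mol.

Taking the counted pairs of the class together, 189 pairs of 157 reactions, barriers move by 1.1 kcal/mol in the median, gaps by 0.1 kcal/mol, each taken without its sign; in eight of ten pairs the gap moves by 0.3 kcal/mol at most; 97 of the pairs have a gap that is called at M06-2X/def2-TZVP: at ωB97M-V/def2-TZVP the order is kept in 96 of these, turned round in none and too close to call in 1; this pair is one of those counted.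

Turning to a further pair of the class, take the gap at M06-2X/def2-TZVP as the estimate of the gap at ωB97M-V/def2-TZVP, usually to within 0.3 kcal/mol; a single barrier is another matter: its median move, 1.1 kcal/mol, is at least twice the gap's, 0.1 kcal/mol; none of these numbers says how accurate either level is.

Here the gap moves by 0.1 kcal/mol and so lies within the 0.3 kcal/mol that eight of ten keep; the order of the two holds, with the methyl member the lower at M06-2X/def2-TZVP as at ωB97M-V/def2-TZVP.

How often such an estimate holds was counted on some computed cases of the class; for further cases it may hold less often.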